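Student: In `C=[C:1](O)[C:8](N)(O)[C-:4]=[NH2+:3]>>C=[C:1](O)/[C:4]([NH2:3])=[C:8](\N)O`, how does the carbon group get from one carbon to the next, and what does the trip cost?

Tutor: Start with what is drawn. The reactant is `C=[C:1](O)[C:8](N)(O)[C-:4]=[NH2+:3]`. C8 is a saturated carbon with four different neighbours: an amino group, a hydroxyl group, C1 and C4. C1 is the inner carbon of a vinyl unit; it carries a hydroxyl group of its own and a double bond to a terminal methylene. C4 has only two neighbours, C8 and N3. It is drawn with a negative formal charge, and N3, drawn with a double bond to C4 and bearing two hydrogens, has the positive one.

Now the product, `C=[C:1](O)/[C:4]([NH2:3])=[C:8](\N)O`. The hydroxyvinyl unit is attached through C1 to C4, and C8 has kept its amino and hydroxyl groups. So C4-C1 forms and C8-C1 breaks. In the drawings, C4-N3 drops to a single bond, and C8-C4 rises to a double bond. The formal charges are gone. The migrating carbon C1 and the two carbons it moves between, C8 and C4, make up a ring of three atoms at the transition state.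

That leaves open questions. Does C1 let go of C8 and only then bind C4, or do the two events share the same part of the path? Where does the transition state lie? How high is it?

Two conventions come next. On the one hand, by bond order is meant the Wiberg bond order in the IAO basis, by charge the IAO charge. On the other, energies are given in electronic energy at B3LYP-D3(BJ)/def2-SVP in the gas phase, unless something else is named, and a barrier is counted from the minimum at the reactant end of the path.

Look at the triangle when C1 stands between its old and its new partner, and compare its two sides: 25% into the stretch of the path in which the bonds change, the electronic energy at B3LYP-D3(BJ)/def2-SVP in the gas phase stands at 25.9 kcal/mol above the minimum at the reactant end of the path; C4-C1 is 1.87 Å long (bond order 0.45), C8-C1 is 1.80 Å long (0.54).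

Where is the top of the path? The calculation places it close by: the transition state lies at 28% of the stretch of the path in which the bonds change. Its height comes out as a 26.3 kcal/mol barrier in electronic energy above the minimum at the reactant end of the path at B3LYP-D3(BJ)/def2-SVP in the gas phase. With the energy taken on the same geometries by a second method, the calculation gives a 30.2 kcal/mol barrier in electronic energy above the minimum at the reactant end of the path at ωB97M-V/def2-TZVP//B3LYP-D3(BJ)/def2-SVP in the gas phase.

Past the top, look again at the same two sides of the triangle and ask which partner holds C1 now: 50% into the stretch of the path in which the bonds change, the electronic energy at B3LYP-D3(BJ)/def2-SVP in the gas phase stands at 11.3 kcal/mol above the minimum at the reactant end of the path; C4-C1 is 1.54 Å long (bond order 0.96), C8-C1 is 2.06 Å long (0.14).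

That leaves your question about the sequence of letting go and binding, and on this the calculation finds that along the path C8-C1 and C4-C1 change together.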